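Student: A paper quotes one barrier for this cycloaddition; how high does it come out when the level is changed?

Tutor: Let us begin with the molecules as drawn. The first is `[CH:4]#[N+:2][NH-:7]`, a chain of three heavy atoms: C4 carries one hydrogen and is triply bonded to N2, which bears the formal positive charge, and N2 is joined to N7, which carries a hydrogen and the formal negative charge. The second is `Fc1ccc([C:8]#[CH:5])cc1`, a terminal alkyne. C5 is the end that carries the hydrogen, and C8 sits directly on a benzene ring whose fluorine stands opposite the alkyne. The product is `Fc1ccc(-[c:8]2[nH:7][n:2][cH:4][cH:5]2)cc1`. Comparing the two sides, two bonds form: C4-C5 is a new bond, and N7-C8 is a new bond as well. The aryl group therefore ends up on the ring carbon next to the nitrogen that keeps its hydrogen. At the saddle point the reacting atoms C4, N2, N7, C8 and C5 make up a ring of five atoms.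

The saddle point and the minima on both sides were optimised at B3LYP-D3(BJ)/def2-SVP, and every other level is a single point on those geometries. What is open, then? How high is the barrier at the geometry's own level? What do the other two levels give for it?

Before any energy, the convention: barriers are counted from the separated molecules; unless something else is named they are given in electronic energy, in the gas phase, at B3LYP-D3(BJ)/def2-SVP.

Now the barriers, starting with the geometry's own level, then the same method with the other basis set, then the remaining level: on the geometries optimised at B3LYP-D3(BJ)/def2-SVP, the saddle point's and those of the minima on both sides, the barrier in electronic energy above the separated molecules in the gas phase comes to 5.6 kcal/mol at B3LYP-D3(BJ)/def2-SVP, 8.0 kcal/mol at B3LYP-D3(BJ)/def2-TZVP and 7.0 kcal/mol at M06-2X/6-31G(d).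

The reaction energies come in the same order. At the geometry's own level the calculation finds a reaction energy in electronic energy between the separate, relaxed molecules of the two sides at B3LYP-D3(BJ)/def2-SVP in the gas phase that comes to -110.1 kcal/mol. Next comes a reaction energy in electronic energy between the separate, relaxed molecules of the two sides at B3LYP-D3(BJ)/def2-TZVP//B3LYP-D3(BJ)/def2-SVP in the gas phase that comes to -101.9 kcal/mol. The third entry is a reaction energy in electronic energy between the separate, relaxed molecules of the two sides at M06-2X/6-31G(d)//B3LYP-D3(BJ)/def2-SVP in the gas phase that comes to -116.1 kcal/mol.

Only now the shifts of the barrier against the geometry's own level. For the second level, set against B3LYP-D3(BJ)/def2-SVP, B3LYP-D3(BJ)/def2-TZVP//B3LYP-D3(BJ)/def2-SVP raises the barrier, counted from the separated molecules, by 2.3 kcal/mol, both in electronic energy in the gas phase. For the third, set against B3LYP-D3(BJ)/def2-SVP, M06-2X/6-31G(d)//B3LYP-D3(BJ)/def2-SVP raises the barrier, counted from the separated molecules, by 1.4 kcal/mol, both in electronic energy in the gas phase.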